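The two reactants are `[CH3:7][CH3:5]` and the imine `[H]/[N:3]=[C:9](/C)C(N)O`. In the imine, C9 is doubly bonded to N3, which carries one hydrogen. C9 also bears a methyl group and a carbon that holds an amino and a hydroxyl group. Ethane offers one hydrogen from each of its carbons: H7 on C7 and H5 on C5. In the products, `[CH2:7]=[CH2:5]` and `C[CH:9]([NH2:3])C(N)O`, the former H7 sits on C9 and the former H5 on N3. Thus C9-H7 forms and N3-H5 forms, while C7-H7 breaks and C5-H5 breaks. C5-C7 rises to a double bond, and C9-N3 drops to a single bond. The six reacting atoms, C9, H7, C7, C5, H5 and N3, make up a ring of six atoms at the transition state.

From the structures alone, the forecaster reasoned that hydrogen transfers from unactivated carbon-hydrogen bonds to a multiple bond should be costly. It thought that the polar acceptor would ease the intrinsic cost, but it expected the energy balance between the two sides to take back part of that gain. On the two hydrogens, the forecaster judged ethane a very poor acid and the neutral imine only a moderate hydride acceptor. It reasoned that in related transfers the hydrogen going to carbon would be the more advanced one. The forecaster therefore expected C9-H7 to be further along than C5-H5 at the saddle point, with the new bond to C9 quite short and C5-H5 stretched only moderately.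

The RGD1 data set reports no path followed from this saddle point at a DFT level; it assigned the saddle point to this reaction with a trained classifier. The saddle point and the energies are the set's: electronic energies at B3LYP-D3/TZVP in the gas phase, each side as the set optimised it, each molecule on its own. Ours, at B3LYP-D3(BJ)/def2-SVP on the set's geometries, are the bond orders (Wiberg, IAO basis) and the IAO charges.

The optimised saddle point has C9-H7 at 1.42 Å and N3-H5 at 1.21 Å and C7-H7 at 1.31 Å and C5-H5 at 1.47 Å at the transition state. For the new bond to carbon, the forecast of 1.28 Å for C9-H7 was 0.14 Å too short, which counts as a hit. The forecast of 1.30 Å for C5-H5 was 0.17 Å too short.

How far has each bond come at this geometry? On the side of H7, C9-H7 stands at 42% of its change in bond order, and C7-H7 stands at 44% of its change in bond order. On the side of H5, N3-H5 stands at 61% of its change in bond order, and C5-H5 stands at 62% of its change in bond order. Within ethane, at the transition state, C5-H5 is further along than C7-H7; within the imine, N3-H5 is further along than C9-H7 at the transition state. Concerning the pair that was singled out beforehand, the blind forecast that C9-H7 would be further along than C5-H5 at the transition state does not hold: at the transition state, C5-H5 is further along than C9-H7; by the shares of their change, 62% for C5-H5 and 42% for C9-H7. The two bonds that only change their order show a bond order of 1.34 for C5-C7 and a bond order of 1.33 for C9-N3. As to where the saddle point stands between the two sides, on average the four forming and breaking bonds stand at 52% of their change in bond order, and the transition state is central.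

The energies come next. The calculation gives a barrier above the separate reactants that comes to 48.8 kcal/mol. On that height, the blind forecast of 52.0 kcal/mol for the barrier was 3.2 kcal/mol too high. Comparing the two sides yields a reaction energy that comes to 12.2 kcal/mol. For the back reaction, ethene and the amine face a reverse barrier above the separate products that comes to 36.6 kcal/mol.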